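`[N-:6]=[N+:2]=[O:7].CC(C)(C)[CH:5]=[CH2:4]>>CC(C)(C)[C@H:5]1[N:6]=[N:2][O:7][CH2:4]1`

`[N-:6]=[N+:2]=[O:7].C1CC1[CH:5]=[CH2:4]>>C1CC1[C@@H:5]1[N:6]=[N:2][O:7][CH2:4]1`

The two reactions drawn here belong to one class: read from left to right, each is a 1,3-dipolar cycloaddition of nitrous oxide to an alkene.

The single change between the two structures is the group on C5: the tert-butyl member carries a tert-butyl group there, a quaternary carbon with three methyl groups, and the cyclopropyl member carries a cyclopropyl group, a three-membered carbon ring joined through one of its atoms. In each member the alkene has its double bond between C4, a methylene end, and C5, which bears one hydrogen and the group. Nitrous oxide is the three-atom chain N6, N2, O7, with the formal positive charge on N2 and the formal negative charge on N6. In both reactions two bonds form, O7-C4 and N6-C5, and none breaks as drawn; C4-C5 drops to a single bond, and O7-N2 drops to a single bond. The changed group sits directly on a reacting atom, C5, which gains the bond to N6. Each product is a five-membered ring of C4, C5, N6, N2 and O7, with the group on C5 as its only substituent.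

No structure is optimised anew for the other kind of energy: geometries and harmonic frequencies are those of B3LYP-D3(BJ)/def2-SVP; the numbers compared are barriers at B3LYP-D3(BJ)/def2-SVP in the gas phase; either member's barrier starts from the separated molecules; two barriers that lie 1.0 kcal/mol or less apart count as too close to call; a free energy here means 298.15 K and an ideal gas at 1 atm for every molecule; from two separated molecules a barrier in free energy also counts the free motion that is lost when the two move as one at the saddle point, which the electronic energy leaves out.

In electronic energy the calculation gives 23.6 kcal/mol for the tert-butyl member and 24.8 kcal/mol for the cyclopropyl member; between the two lies a gap of 1.2 kcal/mol, the tert-butyl member being the lower.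

The tert-butyl member's barrier stands at 35.7 kcal/mol and the cyclopropyl member's at 36.5 kcal/mol in free energy; the gap, 0.8 kcal/mol, is too close to call.

With the change of the kind of energy the tert-butyl member's barrier moves by +12.1 kcal/mol and the cyclopropyl member's by +11.7 kcal/mol; the gap between the two, counted as the cyclopropyl member's barrier less the tert-butyl member's, changes from +1.2 kcal/mol to +0.8 kcal/mol, by 0.4 kcal/mol.

Across 214 counted pairs of 201 reactions in this class, a gap moves by 0.3 kcal/mol in the median where a barrier moves by 12.1 kcal/mol (sizes alone), and by 0.7 kcal/mol or less in eight pairs of ten; the order that is called in electronic energy, in 120 pairs, stands in free energy in 103, is turned round in none and is too close to call in 17; this pair is one of those counted.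

If a further pair of this class is in question, the gap in free energy is estimated as the gap in electronic energy, plus or minus 0.7 kcal/mol in eight cases of ten; a barrier by itself moves by 12.1 kcal/mol in the median, at least twice as far as a gap (0.3 kcal/mol); these numbers are on the change of the kind of energy alone, not on how true the harmonic treatment is.

This pair's gap moves by 0.4 kcal/mol, within the allowance of 0.7 kcal/mol; the tert-butyl member has the lower barrier in electronic energy; in free energy the two are too close to call.

How often such an estimate holds was counted on some computed cases of the class; for further cases it may hold less often.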